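The forecaster thought of a four-center group transfer across a carbon-nitrogen double bond on seeing `[NH:8]=[CH2:4].ON[NH:7][CH3:6]>>ON[NH:7][CH2:4][NH:8][CH3:6]`. Partner A is `[CH2:4]=[NH:8]`, which bears C4 and N8, and partner B is `[CH3:6][NH:7]NO`, which bears C6 and N7. As drawn, C4 carries two hydrogens and N8 carries one, and the two atoms share the double bond. N7 carries a hydrogen, the methyl carbon C6 and a second nitrogen, which bears a hydroxyl group. In the product, C4 sits between N7 and N8, and the methyl group stands on N8. The new bonds are C4-N7 and C6-N8. C6-N7 breaks, and C4-N8 drops to a single bond. So the methyl group has to travel from one nitrogen to the other, and the reacting atoms form a ring of four atoms at the transition state.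

The forecaster reasoned that this methyl shift would control the barrier. It thought that a carbon passing between two nitrogens would want a straight, back-side line. The forecaster argued that the ring would deny it that line, and that the methyl group would have to cross front-side with a sharply bent path. It expected this bent crossing to cost energy, and it expected the ring of four heavy atoms to add to the cost. The forecaster guessed a barrier above the encounter complex from that reasoning. It thought that the attack of the N7 lone pair on C4 would be the easier part of the event. It guessed a distance for C4-N7 on those grounds. The methyl group should sit midway between the two nitrogens with both partial bonds stretched, and the forecaster guessed a distance for C6-N8 from that position. The forecaster concluded that bond making and bond breaking would stand level, and that the transition state would be central.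

Now the calculation, in the order I ask these things at my desk: what the whole step is worth, how high the pass is, and what the pass looks like. Some terms for what comes: unless something else is named, an energy here is an electronic energy at ωB97M-V/def2-TZVP on geometries from B3LYP-D3(BJ)/def2-SVP in the gas phase, and a barrier is counted from the complex of the two partners. What the whole step is worth comes out as a reaction energy of -22.0 kcal/mol in electronic energy between the minima at the two ends of the path at ωB97M-V/def2-TZVP//B3LYP-D3(BJ)/def2-SVP in the gas phase. How high is the pass between those two minima? With the saddle point and the minima on both sides kept as optimised at B3LYP-D3(BJ)/def2-SVP, the barrier in electronic energy above the complex of the two partners in the gas phase comes to 71.6 kcal/mol at B3LYP-D3(BJ)/def2-SVP, 75.1 kcal/mol at M06-2X/def2-TZVP and 74.4 kcal/mol at ωB97M-V/def2-TZVP. The blind forecast of 60.0 kcal/mol for the barrier in electronic energy above the complex of the two partners at ωB97M-V/def2-TZVP//B3LYP-D3(BJ)/def2-SVP in the gas phase came out 14.4 kcal/mol too low.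

One thing about the route: the path has a single stage. Now the pass itself, bond by bond. The new bond at the imine carbon shows C4-N7 measuring 1.49 Å at the transition state, beside C4-N7 measuring 1.46 Å at the product end of the path. The blind forecast of 1.90 Å for C4-N7 at the transition state came out 0.41 Å too long. The new bond to the methyl carbon shows C6-N8 measuring 2.34 Å, beside C6-N8 measuring 1.45 Å at the product end of the path. The blind forecast of 2.10 Å for C6-N8 at the transition state came out 0.24 Å too short. The bond that the methyl group leaves shows C6-N7 measuring 1.45 Å at the reactant end of the path, beside C6-N7 measuring 2.00 Å at the transition state.

Lengths tell me where the atoms are; for the electrons I need two further measures. For those, the charges are IAO charges and the bond orders are of Wiberg's kind, in the IAO basis, at B3LYP-D3(BJ)/def2-SVP. Which way does charge run between the partners? On the orbital side, the gap from the HOMO of partner A to the LUMO of partner B at B3LYP-D3(BJ)/def2-SVP, 8.6 eV, is larger than the gap from the HOMO of partner B to the LUMO of partner A at B3LYP-D3(BJ)/def2-SVP, 5.8 eV. Partner B has given up 0.26 e of charge at the transition state, and partner A has taken up 0.26 e of charge at the transition state. The imine nitrogen appears as N8 with a charge of -0.42 e at the reactant end of the path, then N8 with a charge of -0.65 e at the transition state. The nitrogen of partner B that carries the methyl group appears as N7 with a charge of -0.28 e at the reactant end of the path, then N7 with a charge of -0.14 e at the transition state.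

How far has each bond come at the pass? The ring carries a C4-N7 bond order of 0.90, a C6-N8 bond order of 0.44 and a C6-N7 bond order of 0.47. C4-N7 stands at 91% of its change in bond order. C6-N8 stands at 43% of its change in bond order. C6-N7 stands at 54% of its change in bond order. The three forming and breaking bonds have made 63% of their change in bond order on average. The blind forecast that the transition state would be central does not hold: the transition state is late.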